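Which bonds have to be made and broken in the step `FC(F)c1cccc[n:9]1.C1CC1[C:8](=[O:6])[O:3][OH:5]>>FC(F)c1cccc[n+:9]1[O-:5].C1CC1[C:8]([OH:6])=[O:3]`?

The step drawn here, read from left to right, is an oxidation of a pyridine at nitrogen to its N-oxide by a peracid.

N9-O5 and H5-O6 have to form, and O5-H5 and O5-O3 have to break. The molecule that carries N9 is a pyridine: a six-membered ring of five carbons and one nitrogen, N9. N9 bears no hydrogen and no substituent; it is joined to two ring carbons. One of these two carbons bears a hydrogen, and the other bears a difluoromethyl group, a carbon with two fluorines and one hydrogen. The molecule that carries O5 is the peracid. Its C8 is attached to a three-membered carbon ring, is double-bonded to O6 and is single-bonded to O3. O3 is joined to O5, and O5 bears H5, the one hydrogen on the chain of oxygens. O5 is the end of that chain, bonded to O3 and H5 and to nothing else. Both molecules are neutral as drawn, with no formal charge on any atom.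

In the products, O5 stands on N9 as its one neighbour, with a formal positive charge on N9 and a formal negative charge on O5. The second product is a carboxylic acid: the former H5 now stands on O6, C8-O6 drops to a single bond, and O3-C8 rises to a double bond, with C8 as the one neighbour of O3.

B3LYP-D3(BJ)/def2-SVP for energies, geometries and harmonic frequencies alike, ideal gases at 298.15 K and 1 atm each; in this class two molecules meet at the saddle point, and barriers count from the separated molecules. To the electronic barrier are added the changes in zero-point energy and thermal enthalpy and the entropy term, which is minus the temperature times the change in entropy. In electronic energy the barrier is 12.8 kcal/mol, in free energy 24.0 kcal/mol: this step's correction comes to +11.2 kcal/mol. At the saddle point the two partners travel and tumble as one body; the free motion that is lost shows in the entropy term, +11.6 kcal/mol by itself. Four in five of 58 counted steps of the class show a correction from +9.7 kcal/mol to +12.4 kcal/mol, median +10.2 kcal/mol; this step's correction lies inside that range. With 10.2 kcal/mol added, the electronic barrier met the barrier in free energy within 2.2 kcal/mol in at least four of five counted steps; the same serves for a further step of the class. Tried on this step: 12.8 kcal/mol and 10.2 kcal/mol add up to 23.0 kcal/mol; the calculation gives 24.0 kcal/mol: 1.0 kcal/mol off, inside the margin.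

How often such an estimate holds was counted on some computed cases of the class; for further cases it may hold less often.

With the geometries unchanged, a better level, ωB97M-V/def2-TZVP, gives this step an electronic barrier of 24.5 kcal/mol.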